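What the forecaster could see was the pair of drawn structures, the list of bonds that change, and the method to be used; what it could not see was any energy, any length or any bond order from the calculation. The reactant is `CC(=O)O/[CH:3]=[CH:7]/[O:6][CH2:1]/[CH:4]=[CH:2]\C`, and the product is `CC(=O)O[C@H:3]([C@H:2](C)[CH:4]=[CH2:1])[CH:7]=[O:6]`. Read from the drawings alone, the change is compact. C3-C2 forms. O6-C1 breaks. C7-O6 rises to a double bond and C1-C4 rises to a double bond, whereas C3-C7 drops to a single bond and C4-C2 drops to a single bond. The six atoms C3, C7, O6, C1, C4 and C2 are thus the whole of the reacting set, and at the transition state they form a ring of six atoms in a chair. C3 bears the oxygen of the acetate group, C2 bears a methyl group, and both become stereocentres in the product.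

From these structures the forecaster reasoned toward a barrier by starting from what unsubstituted relatives of this allyl vinyl ether would need in the gas phase. It reasoned that the ester oxygen on C3 should push electron density into the enol ether and should make that terminus more nucleophilic (a mistake, since such donation enriches the far carbon, C7, rather than C3), so that the barrier would come down somewhat. The forecaster argued that the methyl group on C2 would have to take a pseudoaxial place in the chair, since it comes from a cis alkene, and that this should give back part of the benefit. The guessed barrier would therefore lie somewhat below the value for the parent system.

On geometry, the forecaster pictured bond breaking running a little further than bond forming. It expected the oxygen-carbon bond to be stretched while the new carbon-carbon contact would still be the longer of the two distances. The forecaster thought that the oxygen substituent on C3 should make the arrangement slightly more dissociative, so that both distances would lengthen a touch. As a whole the geometry was expected to lie midway between the two ends of the path, and the forecaster judged the transition state to be central.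

The lengths are the natural place to begin with the calculation. For the bond that forms, the optimised saddle point has C3-C2 at 2.41 Å at the transition state, to be set against C3-C2 at 1.55 Å at the product end of the path. On this distance, the blind forecast of 2.30 Å for C3-C2 at the transition state was 0.11 Å too short, which counts as a hit. The bond that breaks starts with O6-C1 at 1.43 Å at the reactant end of the path, and the saddle point shows O6-C1 at 1.97 Å at the transition state. The forecast of 1.95 Å for O6-C1 was 0.02 Å too short, which counts as a hit.

Lengths of two different kinds of bond are awkward to set side by side, and bond orders give a common scale. A word on definitions is needed: by bond order is meant the Wiberg bond order in the IAO basis, by charge the IAO charge, at B3LYP-D3(BJ)/def2-SVP. On that scale the calculation finds a C3-C2 bond order of 0.26 at the transition state and an O6-C1 bond order of 0.40. Expressed as progress, C3-C2 has covered 27% of the way to its product bond order, and O6-C1 has covered 58% of the way to its product bond order. The four bonds of the ring that only change their order come with a C7-O6 bond order of 1.42, a C1-C4 bond order of 1.41 and a C3-C7 bond order of 1.46, and with a C4-C2 bond order of 1.50. Concerning the course of the path, the path runs in one stage, and along the path O6-C1 changes before C3-C2. For the pair of sigma bonds, the two forming and breaking bonds have made 43% of their change in bond order on average at the transition state. As to where the saddle point lies between the two ends, the blind forecast that the transition state would be central holds: this is a central transition state.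

There remains the height of the saddle point, and the convention has to be fixed beforehand: unless something else is named, an energy here is an electronic energy at ωB97M-V/def2-TZVP on geometries from B3LYP-D3(BJ)/def2-SVP in the gas phase, and a barrier is counted from the reactant at its lowest located minimum. Between the two sides the computed result is a -20.1 kcal/mol reaction energy in electronic energy between the separate, relaxed molecules of the two sides at ωB97M-V/def2-TZVP//B3LYP-D3(BJ)/def2-SVP in the gas phase. The climb to the chair comes out as a 28.8 kcal/mol barrier in electronic energy above the reactant at its lowest located minimum at ωB97M-V/def2-TZVP//B3LYP-D3(BJ)/def2-SVP in the gas phase. Against that figure, the blind forecast of 27.0 kcal/mol for the barrier in electronic energy above the reactant at its lowest located minimum at ωB97M-V/def2-TZVP//B3LYP-D3(BJ)/def2-SVP in the gas phase was 1.8 kcal/mol too low, which counts as a hit.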